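The forecaster judged the chain of atoms between the two ends of the molecule to be the thing to read off the structures. The reaction as drawn is `C/[N:3]=[CH:1]/[CH:7]=[C:9](/CC#N)[CH3:4]>>C[NH:3]/[CH:1]=[CH:7]\[C:9](CC#N)=[CH2:4]`. C4 is a methyl carbon that carries H4 and two further hydrogens. C4 is bonded to C9, which also bears a cyanomethyl group. C9 is double-bonded to C7, C7 is bonded to C1, and C1 is double-bonded to N3, which carries a methyl group. On the product side the former H4 stands on N3. H4-C4 breaks and H4-N3 forms. C4-C9 and C7-C1 each rise to a double bond, while C9-C7 and C1-N3 each drop to a single bond. As drawn, from left to right, this step is a [1,5] sigmatropic shift of hydrogen from a methyl group, cis to the imine carbon and facing the lone pair of nitrogen, to the nitrogen of a 1-azadiene, giving a dienamine.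

The forecaster pictured the whole conjugated chain reorganising in concert with the motion of H4. It judged the cyanomethyl group to be a spectator that would take no part in the conjugation. The forecaster reasoned that an all-carbon pentadiene would have to break a strong carbon-hydrogen bond with little help from polarity. It argued that nitrogen at the far end should help, because its lone pair and its electronegativity would give the moving hydrogen partial protic character. The forecaster concluded that the transition state should be stabilised against the hydrocarbon case, and that the barrier should stand well below that of a pentadiene shift. The forecaster assumed a further cost, since the reactant would have to adopt the arrangement that brings C4 near N3. It expected that cost to count in a barrier taken from the lowest minimum.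

The forecaster judged the product enamine with its terminal methylene to be roughly comparable in energy with the reactant imine, perhaps slightly less stable. It inferred that the transition state should be nearly symmetric. The forecaster expected a central place on the path. Each of the two bonds to H4 would be strongly stretched at that point, and the breaking one was guessed to be the longer.

For the numbers that now come, unless the sentence names something else, read every energy as electronic energy at ωB97M-V/def2-TZVP on geometries from B3LYP-D3(BJ)/def2-SVP in the gas phase and every barrier as measured from the reactant at its lowest located minimum. The energy balance of the step is a 5.3 kcal/mol reaction energy at ωB97M-V/def2-TZVP//B3LYP-D3(BJ)/def2-SVP in the gas phase, in electronic energy, between the reactant and the product, each at its lowest located minimum. The climb itself comes out as a barrier of 31.4 kcal/mol at ωB97M-V/def2-TZVP//B3LYP-D3(BJ)/def2-SVP in the gas phase, in electronic energy, above the reactant at its lowest located minimum. The blind forecast of 33.0 kcal/mol for the barrier in electronic energy above the reactant at its lowest located minimum at ωB97M-V/def2-TZVP//B3LYP-D3(BJ)/def2-SVP in the gas phase proved 1.6 kcal/mol too high, which counts as a hit.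

The saddle point on this path has a single imaginary frequency of 1782i cm-1. The motion in that mode involves both bonds to the moving hydrogen: of the stretching of the two forming and breaking bonds in the imaginary mode, H4-N3 makes up 51%, and of the stretching of the two forming and breaking bonds in the imaginary mode, H4-C4 makes up 49%. At the carbon end, the calculation finds H4-C4 measuring 1.09 Å at the reactant end of the path and H4-C4 measuring 1.41 Å at the transition state. The forecast of 1.38 Å for H4-C4 proved 0.03 Å too short, which counts as a hit. At the nitrogen end, the optimised structures have H4-N3 measuring 1.02 Å at the product end of the path and H4-N3 measuring 1.31 Å at the transition state. The forecast of 1.34 Å for H4-N3 proved 0.03 Å too long, which counts as a hit.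

The electronic picture comes next, and charges are IAO charges and bond orders are Wiberg bond orders in the IAO basis, at B3LYP-D3(BJ)/def2-SVP. The moving hydrogen is held by an H4-N3 bond order of 0.45 at the transition state and an H4-C4 bond order of 0.43. The bonds drawn single in the reactant's chain carry a C4-C9 bond order of 1.33 and a C7-C1 bond order of 1.32, counting C4-C9 among them as the methyl end. The bonds drawn double there carry a C9-C7 bond order of 1.47 and a C1-N3 bond order of 1.56. Along the path the bonds change in one stage. How far the two bonds to the moving hydrogen have come is the remaining question: H4-N3 has covered 50% of the way to its product bond order at the transition state, and H4-C4 has covered 54% of the way to its product bond order. On average the two forming and breaking bonds stand at 52% of their change in bond order, with a synchronicity of 0.96 at the transition state. The blind forecast that the transition state would be central holds: this is a central transition state.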